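Question: for the step `CC[C:8]12[CH:4]=[C:6](O)[N:5]1[NH:7]2>>CC[c:8]1[cH:4][c:6](O)[n:5][nH:7]1`, how high is the barrier, how long is the breaking bond at the transition state, and where on the path does the transition state lie?

The forecaster reasoned that the reactant is a tightly fused bicycle waiting to open into a flat five-membered ring. The drawn structures show the frame. In `CC[C:8]12[CH:4]=[C:6](O)[N:5]1[NH:7]2` the carbon C8 carries the ethyl group and belongs to two small rings at once: a four-membered ring of C8, C4, C6 and N5, and a three-membered ring of C8, N5 and N7. The hydroxyl group stands on C6. C8-N5 is the edge that both rings share. When C8-N5 breaks, both small rings are gone and the five atoms remain joined as one ring, `CC[c:8]1[cH:4][c:6](O)[n:5][nH:7]1`.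

From this the forecaster argued that the electrons of the breaking bond would flow into the pi system of the new ring. It reasoned that the opening should release a great deal of energy, so the transition state should be early. The forecaster thought that the breaking bond would then be stretched only some way beyond a single bond. On the barrier, the forecaster judged that the hydroxyl group and the nitrogen lone pairs should help the opening. It also reasoned that the bridging N7 would constrain the twist that the opening needs. The forecaster assumed that the carbon-nitrogen bond would have to weaken before the stabilisation of the product ring could be felt. Weighing pull against constraint, the forecaster expected a barrier of middling height.

Now to the calculation, geometry first. The reacting atoms C8 and N5 form a ring of three atoms with the bridging N7 at the saddle point, while the formal bond changes run around the larger ring of C8, C4, C6 and N5, and along the path the bonds change in one stage. The calculation gives C8-N5 measuring 1.47 Å at the reactant end of the path and C8-N5 measuring 1.88 Å at the transition state. The motion across the saddle point has a single imaginary frequency of 789i cm-1. How far has the bonding changed there? A convention is needed: by bond order is meant the Wiberg bond order in the IAO basis, by charge the IAO charge, at B3LYP-D3(BJ)/def2-SVP. The calculation gives a C8-N5 bond order of 0.45 at the transition state, and C8-N5 has covered 61% of the way to its product bond order. Around the ring it finds an N7-C8 bond order of 1.18, a C6-N5 bond order of 1.14 and a C6-C4 bond order of 1.50. The two ends of the breaking bond can be followed by their charges. The calculation has C8 with a charge of 0.24 e at the reactant end of the path and C8 with a charge of 0.34 e at the transition state. For the nitrogen it has N5 with a charge of -0.29 e at the reactant end of the path and N5 with a charge of -0.43 e at the transition state.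

The energies come next, and their convention is this: what follows is electronic energy at ωB97M-V/def2-TZVP on geometries from B3LYP-D3(BJ)/def2-SVP in the gas phase wherever nothing else is named, with each barrier counted from the minimum at the reactant end of the path. The calculation gives a barrier of 19.9 kcal/mol in electronic energy above the minimum at the reactant end of the path at ωB97M-V/def2-TZVP//B3LYP-D3(BJ)/def2-SVP in the gas phase. For the whole step it gives a reaction energy of -75.5 kcal/mol in electronic energy between the minima at the two ends of the path at ωB97M-V/def2-TZVP//B3LYP-D3(BJ)/def2-SVP in the gas phase.

The verdicts, item by item. On the breaking bond: the blind forecast of 1.95 Å for C8-N5 at the transition state came out 0.07 Å too long, which counts as a hit. On the place of the transition state along the path: the blind forecast that the transition state would be early does not hold: the transition state is late. On the barrier: the blind forecast of 16.0 kcal/mol for the barrier in electronic energy above the minimum at the reactant end of the path at ωB97M-V/def2-TZVP//B3LYP-D3(BJ)/def2-SVP in the gas phase came out 3.9 kcal/mol too low.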